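How high is the barrier of `CCS[C:9]([O:4][CH2:2][CH:8]=[CH2:5])=[S:3]>>CCS[C:9](=[O:4])[S:3][CH2:5][CH:8]=[CH2:2]`? S3-C5 has to form and O4-C2 has to break. As drawn, from left to right, this step is a concerted [3,3] rearrangement of an O-allylic thiono compound to the S-allylic thiolo compound. In the reactant, C9 bears three groups: an ethylthio group, S3 as a doubly bonded sulfur, and O4 as a singly bonded oxygen. O4 carries the allyl chain through its methylene carbon C2; C2 is joined to C8, and C8 bears a double bond to the terminal methylene carbon C5. At the saddle point the reacting atoms form a ring of six atoms, a boat. Between the two ends of the step, C9-O4 rises to a double bond, S3-C9 drops to a single bond, C2-C8 rises to a double bond and C8-C5 drops to a single bond. In the product, C9 is a carbonyl carbon between two sulfur atoms, S3 bears the allyl chain through C5, and C2 is the new terminal methylene end. In this class one molecule passes through the saddle point; level, geometries and harmonic frequencies: B3LYP-D3(BJ)/def2-SVP; an ideal gas, 298.15 K, 1 atm; barriers count from the reactant at its lowest located minimum. A Gibbs free energy of activation adds to the electronic barrier the changes in zero-point energy, thermal enthalpy and, times minus the temperature, entropy. This step's barrier is 25.9 kcal/mol in electronic energy and 25.0 kcal/mol in free energy: a correction of -0.9 kcal/mol. 236 steps of the class are counted: their median correction is -0.9 kcal/mol, and four of five run from -1.6 kcal/mol to -0.1 kcal/mol; this step's correction lies inside that range. On a further step of the class take 0.9 kcal/mol off the electronic barrier and keep a margin of 0.8 kcal/mol: that held in at least four of five counted steps. Checked on this step itself: 25.0 kcal/mol from the rule, 25.0 kcal/mol from the calculation, a distance of 0.0 kcal/mol, inside the margin.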